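Notes to self, this one step: the ring in which the bonds change has five atoms, and it stands closed on the right of `[N-:4]=[N+:8]=[O:1].C[C:3](C)=[CH:6]C1CCCC1>>C[C:3]1(C)[N:4]=[N:8][O:1][C@@H:6]1C1CCCC1`.

The step drawn here, read from left to right, is a 1,3-dipolar cycloaddition of nitrous oxide to an alkene.

On the left are two separate molecules. The first is a chain of three atoms: N4 at one end with a formal negative charge, N8 in the middle with a formal positive charge, and O1 at the other end, drawn with a double bond to N8. The second is the alkene, its double bond running between C3 and C6. C3 carries two methyl groups, and C6 carries one hydrogen and a cyclopentyl ring. On the right is one neutral molecule, whose ring runs C3, N4, N8, O1, C6 and back to C3. Two bonds are new on this side. O1-C6 is a new bond, joining the oxygen end of the chain to the alkene carbon with the cyclopentyl ring. N4-C3 is a new bond too, joining the nitrogen end of the chain to the alkene carbon with the methyl groups. Nothing comes apart completely as drawn, but two double bonds are gone: O1-N8 drops to a single bond, and C6-C3 drops to a single bond. The formal charges on N4 and N8 are gone as well. C6 is drawn as a stereocentre in the product, and C3 is none.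

The level is B3LYP-D3(BJ)/def2-SVP in the gas phase, for geometries and harmonic frequencies too; for both reaction energies the reactant side's energy is taken off the product side's: a difference between the separate, relaxed molecules of the two sides; throughout this class two molecules become one.

The electronic reaction energy of this step, -10.0 kcal/mol, becomes -6.3 kcal/mol with zero-point energy: the correction amounts to +3.7 kcal/mol.

Every vibration keeps some energy even at absolute zero, its zero-point energy; one molecule made from two has more vibrations than the two had together.

Class aside, over 22,029 computed steps in which two molecules become one, none larger than 28 non-hydrogen atoms, +4.5 kcal/mol is the median correction, and from +3.4 kcal/mol to +5.6 kcal/mol lie four in five; so a step of no known class is estimated by its electronic reaction energy plus 4.5 kcal/mol, with 1.1 kcal/mol as the margin. That count is mostly of cycloadditions, though, and a whole class of any kind can lie outside its margin.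

Counting this class alone, 152 steps give a median correction of +3.0 kcal/mol, four in five between +2.5 kcal/mol and +3.4 kcal/mol; this step lies over that range.

To estimate the reaction energy with zero-point energy of a further step of this class, add 3.0 kcal/mol to its electronic reaction energy and allow 0.5 kcal/mol, as far as that range reaches from the median; the two margins come from how far the corrections scatter; the error of the level itself is in neither.

On this step the coarser rule gives -5.5 kcal/mol against -6.3 kcal/mol computed: 0.8 kcal/mol apart, inside the coarser rule's margin of 1.1 kcal/mol.

The class's rule yields -10.0 kcal/mol plus 3.0 kcal/mol, that is -7.0 kcal/mol, and leaves 0.7 kcal/mol to the computed -6.3 kcal/mol: outside the class's margin of 0.5 kcal/mol; of the two the class's rule lands nearer.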